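I take the step as drawn: `CCC[C:9]#[N+:4][CH-:5][C:1](C#N)=[CH2:7]>>CCC[C:9]1=[N:4][CH:5]=[C:1](C#N)[CH2:7]1`.

One bond has to be made: C9-C7. That new bond joins the carbon carrying the propyl chain to the methylene end. No bond has to break as drawn. The other changes lie in bonds that stay. C9-N4 is drawn triple on the left and double on the right. C1-C7 drops to a single bond. C5-C1 rises to a double bond. The formal charges on N4 and C5 are gone in the product. C9, N4, C5, C1 and C7 now make a five-membered ring, with the cyano group on C1.

As drawn, from left to right, this step is a 1,5-electrocyclisation of a C-vinyl nitrile ylide.

Now I fix my structures. The saddle point and the minima on both sides were optimised at B3LYP-D3(BJ)/def2-SVP. Every other level here is a single point on those structures. Two questions are open. How high is the barrier at each level? And what does each level give for the whole step?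

Energies are given in electronic energy at B3LYP-D3(BJ)/def2-SVP in the gas phase and a barrier is counted from the reactant at its lowest located minimum, unless something else is named. I begin with the level of the geometry. The climb to the saddle point comes out as a 13.4 kcal/mol barrier at B3LYP-D3(BJ)/def2-SVP in the gas phase, in electronic energy, above the reactant at its lowest located minimum. I keep the structures and change the level, and the calculation gives a 13.0 kcal/mol barrier at B3LYP/6-31G(d)//B3LYP-D3(BJ)/def2-SVP in the gas phase, in electronic energy, above the reactant at its lowest located minimum. The remaining level yields a 10.8 kcal/mol barrier at ωB97X-D/6-311+G(d,p)//B3LYP-D3(BJ)/def2-SVP in the gas phase, in electronic energy, above the reactant at its lowest located minimum.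

Now the whole step, from the open chain to the ring. I take the levels in the same order. The calculation finds a reaction energy of -43.1 kcal/mol at B3LYP-D3(BJ)/def2-SVP in the gas phase, in electronic energy, between the reactant and the product, each at its lowest located minimum. Next comes a reaction energy of -44.7 kcal/mol at B3LYP/6-31G(d)//B3LYP-D3(BJ)/def2-SVP in the gas phase, in electronic energy, between the reactant and the product, each at its lowest located minimum. Then I have a reaction energy of -51.5 kcal/mol at ωB97X-D/6-311+G(d,p)//B3LYP-D3(BJ)/def2-SVP in the gas phase, in electronic energy, between the reactant and the product, each at its lowest located minimum.

I return to the barrier and set each single point against the geometry's own level. In electronic energy in the gas phase, the change from B3LYP-D3(BJ)/def2-SVP to B3LYP/6-31G(d)//B3LYP-D3(BJ)/def2-SVP moves the barrier, counted from the reactant at its lowest located minimum, by 0.4 kcal/mol: the two values count as about the same. I take the remaining level the same way. In electronic energy in the gas phase, the change from B3LYP-D3(BJ)/def2-SVP to ωB97X-D/6-311+G(d,p)//B3LYP-D3(BJ)/def2-SVP lowers the barrier, counted from the reactant at its lowest located minimum, by 2.6 kcal/mol.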